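`CC(=O)O[C@H:7]1[S:4][CH:9]=[C:6]1C`

S4-C7, S4-C9, C6-C7 and C9-C6: which of these have to be made, broken or rewritten in `CC(=O)O[C@H:7]1[S:4][CH:9]=[C:6]1C>>CC(=O)O/[CH:7]=[C:6](\C)[CH:9]=[S:4]`?

As drawn, from left to right, this step is a four-electron ring opening of a 2H-thiete.

Which bond is lost? S4-C7 breaks. Every bond of the product joins two atoms that are already joined in the reactant, and this step has no bond between a new pair of atoms.

Which bonds are rewritten? C6-C7 rises to a double bond. S4-C9 rises to a double bond. C9-C6 drops to a single bond.

What is each molecule? The reactant has a four-membered ring of S4, C7, C6 and C9, with its double bond between C9 and C6. The product is an open chain: an enol acetate at C7, joined through C6 to a thioaldehyde at C9.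

What sits at the reacting atoms? C7 carries one hydrogen and the acetoxy group, bound through its ester oxygen. C6 carries a methyl group, and C9 carries one hydrogen. C7 is a stereocentre in the reactant and is none in the product.

By reaction energy is meant the difference between the reactant and the product, each at its lowest located minimum; both levels are run on one set of geometries, from B3LYP-D3(BJ)/def2-SVP; all energies are electronic energies in the gas phase.

For this step the calculation gives a reaction energy of -8.2 kcal/mol at M06-2X/def2-TZVP and of -6.0 kcal/mol at ωB97M-V/def2-TZVP, a shift of +2.2 kcal/mol.

In this class, with 106 steps counted, the same change of level shifts the reaction energy by +1.4 kcal/mol in the median, by +0.6 kcal/mol to +2.1 kcal/mol in eight of ten; this step is among those counted and lies over that span.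

On a further step of the class, its reaction energy at M06-2X/def2-TZVP plus 1.4 kcal/mol stands for the one at ωB97M-V/def2-TZVP; 0.8 kcal/mol is the margin, that span's farthest reach from its median; that margin is on the change of level alone; a margin of more than half the median (0.8 kcal/mol on 1.4 kcal/mol) leaves the sign of the shift settled in eight cases of ten and its size open between +0.6 kcal/mol and +2.1 kcal/mol: what carries over is which way, not how far.

Applied to this step, the rule turns -8.2 kcal/mol into -6.8 kcal/mol (plus 1.4 kcal/mol); the value computed at ωB97M-V/def2-TZVP is -6.0 kcal/mol, a gap of 0.8 kcal/mol, inside the margin; taken over unchanged, the value at M06-2X/def2-TZVP would lie 2.2 kcal/mol from the one at ωB97M-V/def2-TZVP; since the margin is the span's longer side, a step beyond the end nearer the median can still lie inside it.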